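`COc1cccc([C:4](=[O:2])[CH:7]=[C:10]=[O:1])c1.C[C:6]#[CH:5]>>COc1cccc(-[c:4]2[o:2][cH:5][c:6](C)[c:10](=[O:1])[cH:7]2)c1`

`Fc1c(F)c(F)c([C:4]([CH:7]=[C:10]=[O:1])=[O:2])c(F)c1F.C[C:6]#[CH:5]>>C[c:6]1[c:10](=[O:1])[cH:7][c:4](-c2c(F)c(F)c(F)c(F)c2F)[o:2][cH:5]1`

The pair shown is made of two reactions of a single class: each time, from left to right as drawn, a [4+2] cycloaddition of an alpha-oxoketene with an alkyne to a 4H-pyran-4-one.

The 3-methoxyphenyl member and the pentafluorophenyl member share one alkyne on the left-hand side, with a methyl group on C6 and a hydrogen on C5. Its partner in each member has the same chain: C4 carries the carbonyl oxygen O2 and is joined through C7 to the ketene carbon C10, which carries O1. Each right-hand side is a single molecule with a new ring of six atoms. In sequence, the ring atoms are O2, C5, C6, C10, C7 and C4, and O1 stands outside the ring as a ketone oxygen on C10. In both members, the right-hand side has two bonds that the left-hand side lacks, O2-C5 and C10-C6. No connection between two atoms is gone; multiple-bond character is lost instead. O2-C4 drops to a single bond, C7-C10 drops to a single bond, and C5-C6, triple on the left, drops to a double bond. C4-C7 rises to a double bond. The one group changed is the aryl group on C4: 3-methoxyphenyl in one member, with its methoxy group at the meta position, and pentafluorophenyl in the other, with fluorine on all five free ring carbons. On the left-hand side this group sits on the carbonyl carbon; on the right-hand side it sits on the ring carbon between O2 and C7. C4 is itself an atom whose bonds change, and it is next to O2, one end of the new bond O2-C5.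

Gas phase and electronic energy are common to the four reaction energies; lower means further towards the negative; at 1.0 kcal/mol or less apart, two reaction energies are too close to call; one definition serves both members: right-hand side less left-hand side, taken between the separate, relaxed molecules of the two sides; the same structures, those optimised at B3LYP-D3(BJ)/def2-SVP, are used at both levels.

The 3-methoxyphenyl member has a reaction energy of -62.0 kcal/mol at B3LYP-D3(BJ)/def2-SVP, the pentafluorophenyl member one of -62.9 kcal/mol; with a difference of 0.9 kcal/mol no lower member is named.

For the reaction energy at ωB97M-V/def2-TZVP the calculation returns -55.0 kcal/mol for the 3-methoxyphenyl member and -56.4 kcal/mol for the pentafluorophenyl member: a difference of 1.4 kcal/mol, and the pentafluorophenyl member lies lower.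

Run the pentafluorophenyl member's reaction forwards and the 3-methoxyphenyl member's backwards, on paper: the energy of that exchange is the pentafluorophenyl member's reaction energy less the 3-methoxyphenyl member's.

The 3-methoxyphenyl member's reaction energy shifts by +7.0 kcal/mol between B3LYP-D3(BJ)/def2-SVP and ωB97M-V/def2-TZVP; the pentafluorophenyl member's shifts by +6.5 kcal/mol; the difference between the two changes by 0.5 kcal/mol, from -0.9 kcal/mol to -1.4 kcal/mol.

From 229 reactions of this class 333 pairs were formed and counted: signs aside, the median is 6.0 kcal/mol for a reaction energy's shift and 0.6 kcal/mol for a difference's change, and 1.4 kcal/mol bounds the change in eight pairs out of ten; ranking is possible at B3LYP-D3(BJ)/def2-SVP for 217 pairs: at ωB97M-V/def2-TZVP the ranking comes out the same in 194, opposite in none, too close to call in 23; the pairs counted for the class include this pair.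

If a further pair from the class is to be judged, the difference at B3LYP-D3(BJ)/def2-SVP is kept as the estimate at ωB97M-V/def2-TZVP, with 1.4 kcal/mol either way covering eight cases out of ten; of the 217 ranked pairs the ranking survives in 194; a difference changes by 0.6 kcal/mol in the median, a reaction energy on its own shifts by 6.0 kcal/mol: at least twice as much; whether either level is right in itself, these counts do not say.

This pair: a change of 0.5 kcal/mol in the difference, within the 1.4 kcal/mol that covers eight pairs in ten; the call is too close at B3LYP-D3(BJ)/def2-SVP; at ωB97M-V/def2-TZVP the lower reaction energy belongs to the pentafluorophenyl member.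

How often such an estimate holds was counted on some computed cases of the class; for further cases it may hold less often.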